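`N#Cc1cccc([C:7](=[CH2:6])[N-:1][N+:4]#[C:3]c2ccccc2)c1`

Let me start with what I can read off the drawing. C7 carries a benzene ring with a cyano group meta to it. C7 also has a double bond to C6, a methylene end. N1 sits on C7 and has the formal negative charge. N4 is bonded to N1 and has the formal positive charge. N4 has a triple bond to C3, and C3 carries a plain phenyl ring. That makes a chain of five atoms, C6, C7, N1, N4, C3, with a carbon at each end.

The reaction as drawn is `N#Cc1cccc([C:7](=[CH2:6])[N-:1][N+:4]#[C:3]c2ccccc2)c1>>N#Cc1cccc([C:7]2=[N:1][N:4]=[C:3](c3ccccc3)[CH2:6]2)c1`. The step drawn here, read from left to right, is a 1,5-electrocyclisation of an N-vinyl nitrile imine.

Now I take stock of the bonds. C3-C6 forms, and that closes the chain. The drawn product has a five-membered ring with two nitrogens in it. In that ring, C6 sits between C3 and C7. N1-C7 rises to a double bond. C7-C6 drops to a single bond. C3-N4 is triple on the left and double on the right. C3 goes from two neighbours to three: N4, a phenyl carbon and C6. The formal charges on N1 and N4 are gone on the right. The cyano group and the phenyl ring stay as drawn. I commit to that list and pick C3-C6 as the bond to follow.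

Two conventions, then I walk the path. Energies are given in electronic energy at B3LYP-D3(BJ)/def2-SVP in the gas phase, unless something else is named, and a barrier is counted from the minimum at the reactant end of the path. Bond orders are Wiberg bond orders in the IAO basis.

I take the gap between C3 and C6: at 1% of the stretch of the path in which the bonds change the electronic energy at B3LYP-D3(BJ)/def2-SVP in the gas phase is 12.1 kcal/mol above the minimum at the reactant end of the path, with C3-C6 at 2.72 Å (bond order 0.11).

Where does the transition state lie? The transition state lies at 31% of the stretch of the path in which the bonds change. How high does it stand? The calculation gives a 16.4 kcal/mol barrier in electronic energy above the minimum at the reactant end of the path at B3LYP-D3(BJ)/def2-SVP in the gas phase, and right beside it stands a 13.3 kcal/mol barrier in electronic energy above the minimum at the reactant end of the path at ωB97M-V/def2-TZVP//B3LYP-D3(BJ)/def2-SVP in the gas phase. How far has the bond change come there? Judged by how far the bond change has come at the transition state, 26% (under 40% early, over 60% late), the transition state is early; the per cent of the stretch says where it lies on the way, which is another measure.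

At what point does C3-C6 reach the midway mark of its change? C3-C6 is half changed at 49% of the stretch of the path in which the bonds change. Along the path the bonds change in one stage.

I return to C3 and C6: at 99% of the stretch of the path in which the bonds change the electronic energy at B3LYP-D3(BJ)/def2-SVP in the gas phase is 23.5 kcal/mol below the minimum at the reactant end of the path, with C3-C6 at 1.65 Å (bond order 0.96). The point at 99% of that stretch is not the path's end: its energy stands 17.8 kcal/mol above the minimum at the product end of the path. For the whole step the calculation gives a -41.3 kcal/mol reaction energy in electronic energy between the minima at the two ends of the path at B3LYP-D3(BJ)/def2-SVP in the gas phase. On the same geometries the more reliable ωB97M-V/def2-TZVP gives this step a reaction energy of -51.6 kcal/mol.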